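Which bonds have to be made and which broken, atom by atom, in `O=[c:3]1[o:7][n:1][c:9](-[c:2]2ccc(-c3ccccn3)nc2)[o:4]1>>O=[C:3]=[O:7].c1ccc(-c2cc[c:2]([N:1]=[C:9]=[O:4])cn2)nc1`? As drawn, from left to right, this step is a loss of carbon dioxide from a dioxazolone to an isocyanate (the Lossen type). Start on the left, with the one molecule there. What is its central ring? It has five members: C3, O7, N1, C9 and O4, with O4 closing back onto C3. C3 carries a carbonyl oxygen outside the ring, and C9 carries the substituent through C2. And what is that substituent? C2 is a carbon of a pyridine ring, with one ring carbon between it and the ring nitrogen. On the ring carbon across from C2 stands a second pyridine ring, joined through the carbon next to its own nitrogen. Now the right side, where you have two molecules. One is carbon dioxide, made of C3, O7 and the carbonyl oxygen. The other is the isocyanate, in which N1 is bound to C2 and to C9, and O4 ends the chain on C9. What is new on this side? C2-N1 forms: C2 passes from C9 to N1. What is gone? C2-C9, N1-O7 and C3-O4 break. And the oxygens that remain? C9-O4 rises to a double bond, and O7-C3 rises to a double bond. Reaction energies are differences between the separate, relaxed molecules of the two sides; the two levels differ in how the energy is computed, not in the structures: the geometries are those of B3LYP-D3(BJ)/def2-SVP; the comparison is of electronic energies in the gas phase. The reaction energy of this step is -40.0 kcal/mol at M06-2X/def2-TZVP, -38.3 kcal/mol at ωB97M-V/def2-TZVP, a shift of +1.7 kcal/mol. Over 256 counted steps of this class, the same change of level shifts the reaction energy by +1.6 kcal/mol in the median, by +1.4 kcal/mol to +1.9 kcal/mol in eight of ten; this step is among those counted and lies inside that span. With a further step of this class in hand, the class's rule gives that step's reaction energy at ωB97M-V/def2-TZVP as the one at M06-2X/def2-TZVP plus 1.6 kcal/mol, usually to within 0.3 kcal/mol, as far as that span reaches from the median; such a margin covers the move from one level to the other and says nothing of the error left at the second. For this step the rule yields -40.0 kcal/mol plus 1.6 kcal/mol, that is -38.4 kcal/mol; the value computed at ωB97M-V/def2-TZVP is -38.3 kcal/mol; the difference, 0.1 kcal/mol, is inside the margin.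

How often such an estimate holds was counted on some computed cases of the class; for further cases it may hold less often.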